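In `COC/[C:8]([CH-:4][N+:6]#[C:9]C)=[N:1]\C>>COC[c:8]1[cH:4][n:6][c:9](C)[n:1]1C` one bond has to be made, C9-N1, and the drawing shows none that has to be broken. The step drawn here, read from left to right, is a ring closure of a C-imidoyl nitrile ylide to an imidazole. Read from the left, the chain runs from C9, which carries a methyl group, through N6 and C4 to C8, which carries the methoxymethyl group, and on to N1, which carries a second methyl group. N6 bears the formal positive charge and C4 the formal negative charge. C9 and N1 stand at the two ends of this chain, so the new bond closes it. The product is a five-membered ring with two nitrogen atoms. Other bonds differ between the two drawings as well. C4-C8 gains double-bond character and C8-N1 drops to a single bond. C9-N6 is drawn triple on the left and stands as a ring bond on the right.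

How high is the saddle point on the way from the open chain to the ring? How much of any answer hangs on the kind of energy quoted, and how much on the point from which the count begins?

Energies are given in electronic energy at ωB97M-V/def2-TZVP//B3LYP-D3(BJ)/def2-SVP in the gas phase, unless something else is named, and a barrier is counted from the reactant at its lowest located minimum. On that convention the calculation finds a 1.1 kcal/mol barrier in electronic energy above the reactant at its lowest located minimum at ωB97M-V/def2-TZVP//B3LYP-D3(BJ)/def2-SVP in the gas phase. The other terms can now be taken one at a time. Zero-point energy is the vibrational energy that a molecule keeps even in its lowest vibrational state. With this term the figure becomes a 1.2 kcal/mol barrier in electronic energy with zero-point energy above the reactant at its lowest located minimum at ωB97M-V/def2-TZVP//B3LYP-D3(BJ)/def2-SVP in the gas phase. Going from electronic energy to electronic energy with zero-point energy at B3LYP-D3(BJ)/def2-SVP in the gas phase moves the barrier, counted from the reactant at its lowest located minimum, by 0.1 kcal/mol, which counts as about the same. Enthalpy is the next kind, with a 0.6 kcal/mol barrier in enthalpy above the reactant at its lowest located minimum at ωB97M-V/def2-TZVP//B3LYP-D3(BJ)/def2-SVP in the gas phase. Going from electronic energy to enthalpy at B3LYP-D3(BJ)/def2-SVP in the gas phase moves the barrier, counted from the reactant at its lowest located minimum, by 0.5 kcal/mol, which counts as about the same. For free energy with every mode treated as harmonic, the closure has a 2.4 kcal/mol barrier in free energy (harmonic, 1 atm) above the reactant at its lowest located minimum at ωB97M-V/def2-TZVP//B3LYP-D3(BJ)/def2-SVP in the gas phase. Going from electronic energy to free energy (harmonic, 1 atm) at B3LYP-D3(BJ)/def2-SVP in the gas phase raises the barrier, counted from the reactant at its lowest located minimum, by 1.3 kcal/mol. A separate treatment of the low modes yields a 2.0 kcal/mol barrier in free energy (low modes after Grimme, 1 atm) above the reactant at its lowest located minimum at ωB97M-V/def2-TZVP//B3LYP-D3(BJ)/def2-SVP in the gas phase. Going from electronic energy to free energy (low modes after Grimme, 1 atm) at B3LYP-D3(BJ)/def2-SVP in the gas phase moves the barrier, counted from the reactant at its lowest located minimum, by 0.8 kcal/mol, which counts as about the same. The standard state is the last setting to vary. The harmonic treatment here comes out at a 2.4 kcal/mol barrier in free energy (harmonic, 1 M) above the reactant at its lowest located minimum at ωB97M-V/def2-TZVP//B3LYP-D3(BJ)/def2-SVP in the gas phase. The treatment of the low modes comes out at a 2.0 kcal/mol barrier in free energy (low modes after Grimme, 1 M) above the reactant at its lowest located minimum at ωB97M-V/def2-TZVP//B3LYP-D3(BJ)/def2-SVP in the gas phase.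

From where is the barrier counted? The path itself offers a further starting point, which carries a 1.0 kcal/mol barrier in electronic energy above the minimum at the reactant end of the path at ωB97M-V/def2-TZVP//B3LYP-D3(BJ)/def2-SVP in the gas phase.

The closure has a reaction energy of -67.1 kcal/mol in electronic energy between the minima at the two ends of the path at ωB97M-V/def2-TZVP//B3LYP-D3(BJ)/def2-SVP in the gas phase. The step shows a reaction energy of -60.5 kcal/mol in electronic energy between the minima at the two ends of the path at B3LYP-D3(BJ)/def2-SVP in the gas phase.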